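Read from the drawn structures, `C[O:4][CH2:8][C-:6]=[NH2+:1]` carries a formally negative carbon, C6, between a formally positive nitrogen N1 with two hydrogens and the methylene carbon C8. C8 in turn bears the methoxy oxygen O4. The partner `[O:9]=[CH2:5]` is a carbonyl group with two hydrogens on C5 and nothing else. In the product `C[O:4][CH2:5][O:9][C:6]([NH2:1])=[CH2:8]` the carbonyl unit stands between O4 and C6. Two bonds form, C6-O9 and C5-O4, and one breaks, C8-O4. In the drawings C6-N1 drops to a single bond, C6-C8 rises to a double bond and C5-O9 drops to a single bond, and the formal charges on C6 and N1 are gone.

At the saddle point the reacting atoms form a ring of five atoms: C6, O9, C5, O4 and C8. The methoxy oxygen thus passes from C8 to C5 in the same step in which O9 attaches to C6.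

The saddle point and the minima on both sides were optimised at B3LYP-D3(BJ)/def2-SVP; every other level enters as a single point on those structures. How high is the barrier at the geometry's own level? What do the other two levels give for it, and by how much does each differ from the first?

A convention is needed before any energy is quoted: the level is B3LYP-D3(BJ)/def2-SVP in the gas phase and the energies are given in electronic energy, unless something else is named; a barrier is counted from the separated molecules. As for the barriers, keeping the structures of the saddle point and of the minima on both sides as B3LYP-D3(BJ)/def2-SVP gave them, the barrier in electronic energy above the separated molecules in the gas phase is 28.0 kcal/mol at B3LYP-D3(BJ)/def2-SVP, 36.2 kcal/mol at M06-2X/def2-TZVP and 34.5 kcal/mol at ωB97M-V/def2-TZVP.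

The shifts against the geometry's own level come next, in the same order of levels. In electronic energy in the gas phase, the change from B3LYP-D3(BJ)/def2-SVP to M06-2X/def2-TZVP//B3LYP-D3(BJ)/def2-SVP raises the barrier, counted from the separated molecules, by 8.3 kcal/mol. In electronic energy in the gas phase, the change from B3LYP-D3(BJ)/def2-SVP to ωB97M-V/def2-TZVP//B3LYP-D3(BJ)/def2-SVP raises the barrier, counted from the separated molecules, by 6.5 kcal/mol.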